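Which bonds have to be made and broken in `N#CCCC(CCC#N)=[S:1].C[C:7](=[O:4])[O:6][OH:8]>>N#CCCC(CCC#N)=[S:1]=[O:8].C[C:7]([OH:4])=[O:6]`? Two bonds form, S1-O8 and H8-O4, and two break, O8-H8 and O8-O6. O8 is the outer oxygen of the O8-O6 link and carries H8 on the left side of the reaction. On the right side, O8 stands on S1 and the former H8 stands on O4.

What else changes in the drawing? On the left, C7 holds O4 by a double bond and O6 by a single bond; on the right, the two oxygens have traded roles. O6-C7 rises to a double bond, and C7-O4 drops to a single bond. The carbon that bears S1 also carries two identical arms, each made of two methylene groups and a cyano group, and these arms stay as they are on both sides. As drawn, from left to right, this step is an oxidation of a thiocarbonyl compound at sulfur to a sulfine (a thiocarbonyl oxide) by a peracid.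

Where was the saddle point found? The saddle point and the minima on both sides were optimised at B3LYP-D3(BJ)/def2-SVP, the geometry's own level. Every other level is a single point on those geometries. What does each of these levels do to the barrier of this one saddle point, and what barriers result? Energies are given in electronic energy at B3LYP-D3(BJ)/def2-SVP in the gas phase and a barrier is counted from the separated molecules, unless something else is named.

Begin with the level that differs from the geometry's own in its basis set alone. With B3LYP-D3(BJ)/def2-SVP as the reference, B3LYP-D3(BJ)/def2-TZVP//B3LYP-D3(BJ)/def2-SVP moves the barrier, counted from the separated molecules, by no more than 0.6 kcal/mol, in electronic energy in the gas phase: the two values count as about the same. Next comes a level with another functional on that same basis set. With B3LYP-D3(BJ)/def2-SVP as the reference, M06-2X/def2-TZVP//B3LYP-D3(BJ)/def2-SVP gives a barrier, counted from the separated molecules, that is 14.8 kcal/mol higher, in electronic energy in the gas phase. A third functional comes in with the basis set of the geometry's own level. With B3LYP-D3(BJ)/def2-SVP as the reference, ωB97X-D/def2-SVP//B3LYP-D3(BJ)/def2-SVP gives a barrier, counted from the separated molecules, that is 11.2 kcal/mol higher, in electronic energy in the gas phase. This third functional is then paired with the other basis set. With B3LYP-D3(BJ)/def2-SVP as the reference, ωB97X-D/def2-TZVP//B3LYP-D3(BJ)/def2-SVP gives a barrier, counted from the separated molecules, that is 11.7 kcal/mol higher, in electronic energy in the gas phase.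

What, then, are the barriers themselves? Level after level on the same structures (the saddle point and the minima on both sides, from B3LYP-D3(BJ)/def2-SVP), the barrier in electronic energy above the separated molecules in the gas phase reads 5.7 kcal/mol at B3LYP-D3(BJ)/def2-SVP, 6.3 kcal/mol at B3LYP-D3(BJ)/def2-TZVP, 20.5 kcal/mol at M06-2X/def2-TZVP, 16.9 kcal/mol at ωB97X-D/def2-SVP and 17.4 kcal/mol at ωB97X-D/def2-TZVP.

One question remains, and it leaves the saddle point for the two ends of the step: how much energy separates the two sides of the reaction? The calculation returns a -39.5 kcal/mol reaction energy at B3LYP-D3(BJ)/def2-SVP in the gas phase, in electronic energy, between the separate, relaxed molecules of the two sides. Beside it stands a -51.7 kcal/mol reaction energy at B3LYP-D3(BJ)/def2-TZVP//B3LYP-D3(BJ)/def2-SVP in the gas phase, in electronic energy, between the separate, relaxed molecules of the two sides. Next comes a -50.3 kcal/mol reaction energy at M06-2X/def2-TZVP//B3LYP-D3(BJ)/def2-SVP in the gas phase, in electronic energy, between the separate, relaxed molecules of the two sides. The two closing values are a -39.2 kcal/mol reaction energy at ωB97X-D/def2-SVP//B3LYP-D3(BJ)/def2-SVP in the gas phase, in electronic energy, between the separate, relaxed molecules of the two sides and a -51.5 kcal/mol reaction energy at ωB97X-D/def2-TZVP//B3LYP-D3(BJ)/def2-SVP in the gas phase, in electronic energy, between the separate, relaxed molecules of the two sides.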